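`N#Cc1cccc(-c2cc[n:8][c:9]([N:6]=[N+:5]=[N-:2])c2)c1`

Start with the six-membered ring that holds one nitrogen. That nitrogen, N8, carries no substituent, and the ring carbon right next to it, C9, carries an azide group through N6. The chain runs on from N6 to N5 to N2, and as drawn N5 has a formal plus charge and N2 a formal minus charge. The other neighbour of C9 is a ring carbon with a hydrogen, and the ring carbon beyond that, the one opposite N8, carries a phenyl ring with a cyano group at its meta position. The reaction as drawn is `N#Cc1cccc(-c2cc[n:8][c:9]([N:6]=[N+:5]=[N-:2])c2)c1>>N#Cc1cccc(-c2cc[n:8]3[c:9](c2)[n:6][n:5][n:2]3)c1`.

Walk along the reactant from the ring nitrogen to the tip of the azide: N8, C9, N6, N5, N2. That is a chain of five atoms, and its two ends are the ones that meet, so a five-membered ring closes onto the six-membered ring. The product is a tetrazole fused to the six-membered ring, with N8 and C9 shared by the two rings. N8 goes from two bonds as drawn to three. One bond forms, N8-N2, and no bond on the drawing breaks. Nothing leaves, and both sides hold the same atoms. The two formal charges of the azide are gone on the product side. The phenyl ring and its cyano group hold none of the atoms whose bonds change, and they come through intact. This is one molecule going through one step, with a single saddle point between two minima. The question for a chemist is what this closure costs.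

Each number in a solvent rests on single points at the gas-phase geometries, in electronic energy at B3LYP-D3(BJ)/def2-SVP, and is set against the gas phase; the barrier is counted from the minimum at the reactant end of the path; up to 0.5 kcal/mol counts as about the same. The calculation gives this ring closure a barrier of 20.8 kcal/mol in the gas phase. The conductor-like model lowers the barrier by 1.5 kcal/mol in acetonitrile and lowers it by 0.8 kcal/mol in toluene. SMD lowers the barrier by 2.4 kcal/mol in acetonitrile and lowers it by 1.5 kcal/mol in toluene. The two continuum models part most for acetonitrile: SMD gives a barrier 0.9 kcal/mol lower than the conductor-like model. By charge is meant the IAO charge. The labelled atoms are N8, the ring nitrogen, C9, the ring carbon beside it that bears the azide, and N6, N5 and N2, the inner, middle and end nitrogens of the azide; at them N8-N2 forms, C9-N6 gains double-bond character and the order of N5-N2 goes down. At the transition state the labelled atoms bear 0.37 e less charge, signs aside, than at the reactant end of the path. Take 100 steps computed alike whose labelled atoms bear over 0.10 e less charge, signs aside, at the transition state: acetonitrile in the conductor-like model lowers the barrier in 31 of them, leaves it about the same in 35 and raises it in 34; this step is among the 31 with the lower barrier; in SMD acetonitrile lowers this step's barrier.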